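Let us begin with what the forecaster could see: the structures, the bonds that change, the level, the medium and the question asked. What it could not see was any number of the calculation. You start from the same place, so here is the reaction: `c1c(-c2[nH]c([c:1]([C:6](C(C)C)O)[cH:8]c2)=O)ccc2c1cccc2.N#C[CH:9]=[CH2:7]>>c1cc(-c2c[cH:8][c:1](c(=O)[nH]2)[C@:6](O)(C(C)C)[CH2:7][CH:9]C#N)cc2ccccc12`. The step is an addition of a carbon radical to an alkene bearing an acceptor group.

Read the left side with me. C6 bears a hydroxyl group, an isopropyl group and the ring carbon C1, and it carries the unpaired electron. In the acrylonitrile, C7 is the terminal methylene carbon and C9 bears the cyano group. One bond forms, C6-C7. C7-C9 becomes a single bond in the drawn product, where the unpaired electron stands on C9.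

What would you reason from that alone? The forecaster reasoned that the hydroxyl oxygen would make the radical centre nucleophilic and well matched to the electron-poor alkene. It argued that polar charge transfer should help the transition state. The forecaster expected bonding at C6 to sacrifice delocalisation into the ring, and it reasoned that the intrinsic barrier should be higher than for an ordinary tertiary alkyl radical. Pyramidalisation at C6 was thought to add a further cost. The forecaster assumed that the two partners would bind to each other, and it reasoned that losing this binding should raise the apparent barrier. The forecaster concluded that a stabilised radical should give a transition state that remained reactant-like, with a long forming C6-C7 bond, but this runs the Hammond postulate backwards: stabilising the starting radical tends to make the transition state later.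

Now to the calculation: the measure is gas-phase electronic energy, from the partners' complex. Structures and energies were computed with OrbMol v2, which is a neural network potential.

How high is the climb? The calculation arrives at a barrier that comes to 17.4 kcal/mol. The blind forecast of 13.0 kcal/mol for the barrier was 4.4 kcal/mol too low. And the energy of the step as a whole? The step comes with a 1.0 kcal/mol reaction energy from the first minimum to the last. Just one starting conformer and arrangement of the partners was followed.

Now the geometry, three pictures for each bond. Take the alkene bond: you find C7-C9 of length 1.33 Å at the reactant end, a C7-C9 distance of 1.38 Å at the saddle point and a C7-C9 distance of 1.49 Å at the product end. What about the link between the radical centre and the ring? Here the structures have a C6-C1 length of 1.38 Å at the reactant end of the path, a C6-C1 distance of 1.46 Å in the transition structure and a C6-C1 distance of 1.53 Å at the path's product end. Inside the ring, look at the neighbouring bond, where the geometries give C1-C8 of length 1.43 Å at the reactant end of the path, a C1-C8 distance of 1.37 Å at the saddle point and a C1-C8 distance of 1.36 Å at the product end.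

That leaves the bond that forms. You can read a C6-C7 distance of 1.56 Å at the end of the path, and beside it a C6-C7 distance of 2.13 Å at the transition state. The forecast of 2.25 Å for C6-C7 turned out 0.12 Å too long. The potential was fitted to ωB97M-V in def2-TZVPD.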